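`Fc1ccc([C:4]#[N+:1][S-:3])cc1.CC(C)(C)[C:8]#[CH:6]`

Two bonds have to be made, C4-C6 and S3-C8, in the reaction `Fc1ccc([C:4]#[N+:1][S-:3])cc1.CC(C)(C)[C:8]#[CH:6]>>CC(C)(C)[c:8]1[s:3][n:1][c:4](-c2ccc(F)cc2)[cH:6]1`. No bond has to break outright. As drawn, from left to right, this step is a 1,3-dipolar cycloaddition of a nitrile sulfide to an alkyne. In the nitrile sulfide, C4 carries the fluorophenyl ring and is joined to N1, and N1 is joined to S3; as drawn, N1 bears the formal positive charge and S3 the formal negative one. In the alkyne, C8 carries the tert-butyl group and C6 carries the hydrogen. C4-N1 and C6-C8 are drawn as triple bonds on the left and as ring bonds on the right. The product is a five-membered ring of S3, N1, C4, C6 and C8, with the tert-butyl group on C8 and the fluorophenyl ring on C4.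

The saddle point and the minima on both sides were optimised at B3LYP-D3(BJ)/def2-SVP, in the gas phase; each other level named below is a single point on those structures. How high does the saddle point stand above the two separated molecules, and what energy lies between the two sides? How far do these numbers differ from level to level?

Energies are given in electronic energy at B3LYP-D3(BJ)/def2-SVP in the gas phase, unless something else is named, and a barrier is counted from the separated molecules. For the step itself the calculation finds a barrier in electronic energy above the separated molecules at B3LYP-D3(BJ)/def2-SVP in the gas phase that comes to 6.4 kcal/mol. The overall balance of the step is a -81.3 kcal/mol reaction energy in electronic energy between the separate, relaxed molecules of the two sides at B3LYP-D3(BJ)/def2-SVP in the gas phase.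

B3LYP-D3(BJ)/6-31G(d) comes first, with only the basis set changed. This single point yields a barrier in electronic energy above the separated molecules at B3LYP-D3(BJ)/6-31G(d)//B3LYP-D3(BJ)/def2-SVP in the gas phase that comes to 6.5 kcal/mol. For the two sides it yields a -81.3 kcal/mol reaction energy in electronic energy between the separate, relaxed molecules of the two sides at B3LYP-D3(BJ)/6-31G(d)//B3LYP-D3(BJ)/def2-SVP in the gas phase. Going from B3LYP-D3(BJ)/def2-SVP to B3LYP-D3(BJ)/6-31G(d)//B3LYP-D3(BJ)/def2-SVP, in electronic energy in the gas phase, moves the barrier, counted from the separated molecules, by 0.1 kcal/mol, which counts as about the same.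

PBE0-D3(BJ)/def2-SVP comes next, with the basis set kept and the functional changed. Here the saddle point stands at a barrier in electronic energy above the separated molecules at PBE0-D3(BJ)/def2-SVP//B3LYP-D3(BJ)/def2-SVP in the gas phase that comes to 6.1 kcal/mol. The two sides are separated by a -91.8 kcal/mol reaction energy in electronic energy between the separate, relaxed molecules of the two sides at PBE0-D3(BJ)/def2-SVP//B3LYP-D3(BJ)/def2-SVP in the gas phase. Going from B3LYP-D3(BJ)/def2-SVP to PBE0-D3(BJ)/def2-SVP//B3LYP-D3(BJ)/def2-SVP, in electronic energy in the gas phase, moves the barrier, counted from the separated molecules, by 0.3 kcal/mol, which counts as about the same.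

With both functional and basis set changed, the saddle point now has a barrier in electronic energy above the separated molecules at ωB97X-D/def2-TZVP//B3LYP-D3(BJ)/def2-SVP in the gas phase that comes to 13.5 kcal/mol. The balance of the step comes out as a -84.2 kcal/mol reaction energy in electronic energy between the separate, relaxed molecules of the two sides at ωB97X-D/def2-TZVP//B3LYP-D3(BJ)/def2-SVP in the gas phase. Going from B3LYP-D3(BJ)/def2-SVP to ωB97X-D/def2-TZVP//B3LYP-D3(BJ)/def2-SVP, in electronic energy in the gas phase, raises the barrier, counted from the separated molecules, by 7.1 kcal/mol.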